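Question: for the step `COC(=O)[N-:4][N+:8](C)=[CH2:1].c1cc([C:6]#[CH:5])ccn1>>COC(=O)[N:4]1[N:8](C)[CH2:1][C:6](c2ccncc2)=[CH:5]1`, which bonds change between which atoms, and what does its barrier come to in two kinds of calculation?

In `COC(=O)[N-:4][N+:8](C)=[CH2:1]`, C1 is a methylene end, doubly bonded to N8, which carries a methyl group and a formal positive charge; the neighbouring N4 carries a methoxycarbonyl group and a formal negative charge. In `c1cc([C:6]#[CH:5])ccn1`, the triple bond C6-C5 has a hydrogen on C5, while C6 carries a pyridine ring, joined through the ring carbon opposite the ring nitrogen. As drawn, from left to right, this step is a 1,3-dipolar cycloaddition of an azomethine imine to an alkyne.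

Two bonds form, both between the partners: C1-C6 joins the methylene end to the alkyne carbon that carries the pyridine ring, and N4-C5 joins the nitrogen with the methoxycarbonyl group to the alkyne carbon that carries the hydrogen. C1-N8 drops to a single bond, and C6-C5 changes from a triple to a double bond. What is new in the product `COC(=O)[N:4]1[CH:5]=[C:6](c2ccncc2)[CH2:1][N:8]1C` is a five-membered ring, made up of the two nitrogens and three carbons. In it, C1 is a methylene group between N8 and C6, C6 and C5 share the ring double bond, and neither N4 nor N8 carries a formal charge.

On geometries from B3LYP-D3(BJ)/def2-SVP throughout: electronic energies in the gas phase, with barriers from the separated molecules. -8.6 kcal/mol: by so much this step's barrier moves from B3LYP/def2-SVP, 13.1 kcal/mol, to B3LYP-D3(BJ)/def2-SVP, 4.5 kcal/mol. In its class the 392 steps computed alike have a median move of -8.6 kcal/mol; eight of ten of those steps lie between -10.1 kcal/mol and -7.3 kcal/mol: this step lies inside that span. Take what B3LYP/def2-SVP gives for the barrier of a next step computed alike, add the class's median, and the result estimates the B3LYP-D3(BJ)/def2-SVP barrier within an allowance of 1.5 kcal/mol: the sum lay that near in eight of ten or more of the steps counted. Taken as it is, this step's barrier at B3LYP/def2-SVP misses the one at B3LYP-D3(BJ)/def2-SVP by 8.6 kcal/mol; after the median is added the sum, 4.5 kcal/mol, stands 0.0 kcal/mol away, within the allowance. This step is itself among the 392 steps counted.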